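`CO[C:9]1=[C:8](F)[CH2:7][C:4](=O)[O:1][CH2:6]1`

Which bonds among C4, C6, C7, C8, C9 and O1 have to be made and broken is read from the labels of the reaction as drawn: `CO[C:9]1=[C:8](F)[CH2:7][C:4](=O)[O:1][CH2:6]1>>CO[C:9]([C:8](F)=[CH2:7])=[CH2:6].O=[C:4]=[O:1]`. The step drawn here, read from left to right, is a retro-hetero-Diels-Alder loss of carbon dioxide from a 3,6-dihydro-2-pyranone to a diene.

The reactant `CO[C:9]1=[C:8](F)[CH2:7][C:4](=O)[O:1][CH2:6]1` is a six-membered ring of five carbons and one oxygen. Going round it from the oxygen, O1 is bonded to the carbonyl carbon C4, C4 to the methylene carbon C7, C7 to C8, C8 to C9 through the ring double bond, C9 to the methylene carbon C6, and C6 to O1. C4 also carries a carbonyl oxygen outside the ring, which has no label, and with O1 it forms the ester group of this cyclic ester. C8 bears a fluorine atom and C9 a methoxy group; neither of these two ring carbons carries hydrogen, while C7 and C6 carry two hydrogens each.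

Two bonds break: C7-C4, between a methylene carbon and the carbonyl carbon, and C6-O1, between the other methylene carbon and the ring oxygen. These two cuts divide the ring into two fragments, one holding C4 and O1, the other holding C7, C8, C9 and C6. No pair of atoms that is unbonded in the reactant becomes bonded in the products. The four-carbon fragment is the diene `[CH2:7]=[C:8](F)[C:9](=[CH2:6])OC`: C7-C8 and C9-C6 are its new double bonds, C8-C9 drops to a single bond, and C7 and C6 are now methylene ends. In the other fragment, O1-C4 rises to a double bond, and C4 bears two double bonds to oxygen in `O=C=O`.

Barriers from the reactant at its lowest located minimum, in electronic energy, in the gas phase, on geometries optimised at B3LYP-D3(BJ)/def2-SVP. Between B3LYP-D3(BJ)/def2-SVP and B3LYP-D3(BJ)/def2-TZVP this step's barrier moves by -3.7 kcal/mol: from 39.8 kcal/mol to 36.1 kcal/mol. In its class, 476 steps computed alike, the same change comes to -2.9 kcal/mol in the median and to between -3.5 kcal/mol and -2.3 kcal/mol in eight of ten: this step lies under the lower end of that span. What to allow for on a next step of this class computed alike: 0.6 kcal/mol around the barrier at B3LYP-D3(BJ)/def2-SVP with the class's median added, as in eight of ten or more of these steps. On this step itself 39.8 kcal/mol with the median added gives 36.9 kcal/mol, 0.8 kcal/mol from the 36.1 kcal/mol at B3LYP-D3(BJ)/def2-TZVP: outside that allowance.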